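Two bonds have to be made in `COC(=O)Oc1ccc([C:8]#[N+:4][S-:7])cc1.Br[C:6]#[CH:5]>>COC(=O)Oc1ccc(-[c:8]2[n:4][s:7][cH:5][c:6]2Br)cc1`: C8-C6 and S7-C5. No bond has to be broken outright: C8-N4 and C6-C5, each drawn as a triple bond in a reactant, stay in place as bonds of the product ring. One reactant, `COC(=O)Oc1ccc([C:8]#[N+:4][S-:7])cc1`, is a nitrile sulfide: a chain of three atoms, C8, N4 and S7, with a triple bond between C8 and N4 and a single bond between N4 and S7. As drawn, N4 carries a formal positive charge and S7 a formal negative charge. C8 is bonded to a benzene ring, and the ring position para to C8 bears a methyl carbonate group. The benzene ring and the carbonate group hold no labelled atom and pass into the product as drawn. The other reactant, `[CH:5]#[C:6]Br`, is bromoacetylene: C6 carries the bromine, C5 carries the hydrogen, and a triple bond joins them. The two ends of the chain, C8 and S7, each take one end of the alkyne, so a ring closes through N4, which gains no new bond of its own. The pairing as drawn puts the aryl-bearing C8 next to the bromine-bearing C6, and S7 next to the hydrogen-bearing C5. The product, `COC(=O)Oc1ccc(-c2nscc2Br)cc1`, is an isothiazole, a five-membered ring with nitrogen and sulfur as neighbours. Its aryl group and its bromine stand on neighbouring ring carbons, and its one ring hydrogen stands on the carbon bonded to sulfur. The whole change from the two reactants to this ring is a single step. How high is the barrier of this step?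

Energies are electronic, at B3LYP-D3(BJ)/def2-SVP; the barrier is counted from the complex of the two partners; each number in a solvent rests on single points at the gas-phase geometries and is set against the gas phase; 0.5 kcal/mol or less counts as about the same. For this step the calculation gives a barrier of 14.9 kcal/mol in the gas phase. With the conductor-like model, acetonitrile raises the barrier by 1.3 kcal/mol; toluene raises it by 0.6 kcal/mol. With SMD, acetonitrile raises the barrier by 0.9 kcal/mol; toluene raises it by 0.6 kcal/mol. The conductor-like model and SMD lie within 0.5 kcal/mol of each other in the barrier, for each solvent. Charges are IAO charges. The labelled atoms are the carbon C8, the nitrogen N4 and the sulfur S7 of the chain and the carbons C6 and C5 of the alkyne; at them C8-C6 and S7-C5 form, and C8-N4 and C6-C5 pass from drawn triple bonds to ring bonds. At the transition state the labelled atoms bear about as much charge, signs aside, as at the reactant end of the path. Of every 100 steps computed alike whose labelled atoms bear about as much charge, signs aside, at the transition state, acetonitrile in the conductor-like model lowers the barrier in 46, leaves it about the same in 36 and raises it in 18: this step is one of the 18 with the higher barrier; in SMD acetonitrile raises this step's barrier.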